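A cyclopropane ring joined through a spiro carbon sits next to both termini of the diene, and a dimethylamide group sits on one end of the alkyne in `C1CC12[CH:2]=[CH:6][CH:1]=[CH:5]2.CN(C)C(=O)[C:8]#[CH:3]>>CN(C)C(=O)[C:8]1=[CH:3][C@@H:2]2C3(CC3)[C@H:5]1[CH:1]=[CH:6]2`. The step drawn here, read from left to right, is a Diels-Alder reaction with an alkyne as the dienophile. Turning an acyl group about its bond to the alkyne carbon can give more than one saddle point, and only one of them is given here, so its barrier is not shown to be the lowest; a check of eight reactions of amide, aldehyde, trifluoromethyl ketone and diester alkynes (b3lyp-d3bj with def2-svp, up to five starts each) found two to four, the two lowest about the same in height on six, close on two. The diene is a five-membered ring of four labelled carbons and the spiro carbon. C2 and C5 are its termini, each bonded to the spiro carbon, and C6 and C1 are its inner carbons; all four bear one hydrogen each. The double bonds lie between C2 and C6 and between C1 and C5, with a single bond joining C6 and C1. The alkyne is terminal: C3 bears a hydrogen, and C8 bears the carbonyl carbon of the amide, whose nitrogen carries two methyl groups. C2-C3 forms, and C5-C8 forms. C2-C6 drops to a single bond, C1-C5 drops to a single bond, and C6-C1 rises to a double bond. The triple bond C3-C8 becomes a double bond. The product holds a new six-membered ring of C2, C3, C8, C5, C1 and C6, spanned by the spiro carbon as a one-atom bridge. C2 now bears C3 and C5 bears C8, each beside its hydrogen and the spiro carbon. Barriers from the separated molecules, in electronic energy, in the gas phase, on geometries optimised at B3LYP-D3(BJ)/def2-SVP. 18.7 kcal/mol at M06-2X/def2-TZVP, 17.7 kcal/mol at ωB97M-V/def2-TZVP: this step's barrier moves by -1.0 kcal/mol between the two. The class's own record, 377 steps computed alike: a median move of +0.2 kcal/mol, eight of ten from -0.3 kcal/mol to +0.7 kcal/mol: this step lies under the lower end of that span. The class's median move, +0.2 kcal/mol, is slight, and the allowance is what counts; take the barrier at M06-2X/def2-TZVP of a next step computed alike and add the median of its class; the barrier at ωB97M-V/def2-TZVP should lie within 0.5 kcal/mol of that: no fewer than eight of ten counted steps lay within the allowance. With nothing added this step's barriers at M06-2X/def2-TZVP and at ωB97M-V/def2-TZVP lie 1.0 kcal/mol apart; after the median is added the sum, 18.9 kcal/mol, stands 1.2 kcal/mol away, outside the allowance; on this step the median added makes the miss larger, not smaller. The 377 steps counted do not include this step.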